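`[H]/N=[C:7]1/[C:2](=C)[C:4](=O)[CH2:6]1`

An imine group on C7, an exocyclic methylene group on C2 and a ketone oxygen on C4 sit on a four-membered carbon ring, which the methylene carbon C6 closes: `[H]/N=[C:7]1/[C:2](=C)[C:4](=O)[CH2:6]1>>N=[C:7]=[CH2:6].C=[C:2]=[C:4]=O`. A class here gathers steps in which the same bonds change; in this step two carbon-carbon bonds break and two carbon-carbon single bonds become double bonds; its fellow members are steps that start from one molecule, from two public data sets, recomputed here. For the class it counts which bonds change and which of them share an atom, nothing else in the molecule; no member has more than 10 non-hydrogen atoms. The reactant is one uncharged molecule, and three of its four ring carbons carry a double bond that points out of the ring. C7 is bonded within the ring to C2 and C6, and the nitrogen of its imine group bears a hydrogen. C2 stands between C7 and C4 and carries the methylene group with its terminal carbon. C4 is the carbonyl carbon, between C2 and C6. C6 is the one saturated ring carbon and bears two hydrogens. The ring bonds C6-C4 and C7-C2 lie opposite each other and share no atom; both break in this step. The remaining ring bonds, C6-C7 and C4-C2, each rise to a double bond. All four ring carbons are reacting atoms, and at the saddle point they form a ring of four atoms. Two open chains result. In one, C7 now bears two double bonds, to nitrogen and to C6, and C6 is a methylene end. In the other, C2 bears two double bonds, to its terminal carbon and to C4, and C4 bears two, to C2 and to oxygen. Both barriers count from the minimum at the reactant end of the path, at B3LYP-D3(BJ)/def2-SVP, with geometries and harmonic frequencies of that level, as an ideal gas at 298.15 K and 1 atm; in this class one molecule passes through the saddle point. Zero-point energy, thermal enthalpy and entropy all change on the way up; the first two changes, and minus the temperature times the third, make the electronic barrier a free energy of activation. This step has an electronic barrier of 66.9 kcal/mol; in free energy it stands at 61.9 kcal/mol: a correction of -5.0 kcal/mol. One molecule keeps its translation and nearly all its rotation: the entropy term alone comes to -1.5 kcal/mol. Among 63 steps of this class the correction runs from -5.0 kcal/mol to -1.7 kcal/mol in four cases of five, with -3.3 kcal/mol as its median; the step told here lies at the lower end of that range. Taking 3.3 kcal/mol off the electronic barrier of each of these steps gave the one in free energy to within 1.7 kcal/mol in at least four cases in five: the margin to keep. Tried on this step: 66.9 kcal/mol with 3.3 kcal/mol taken off comes to 63.6 kcal/mol; the calculation gives 61.9 kcal/mol: 1.7 kcal/mol off, inside the margin.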